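`CC(=O)O/[CH:8]=[CH:5]/[CH:7]=[CH2:4].C[C:9](c1ccco1)=[S:6]`

Six atoms make up the ring in which the bonds change: C4, C7, C5, C8, S6 and C9. What exactly has to happen among them? The drawing has to come before any claim: `CC(=O)O/[CH:8]=[CH:5]/[CH:7]=[CH2:4].C[C:9](c1ccco1)=[S:6]>>CC(=O)O[C@@H:8]1[CH:5]=[CH:7][CH2:4][C@:9](C)(c2ccco2)[S:6]1`. The step drawn here, read from left to right, is a hetero-Diels-Alder reaction of a diene with a thiocarbonyl compound. Partner A is `[CH2:4]=[CH:7]/[CH:5]=[CH:8]/OC(C)=O`, which bears C4, C5, C7 and C8, and partner B is `C[C:9](=[S:6])c1ccco1`, which bears S6 and C9.

Now read the structures. C4 is a methylene end, and C8 carries the acetoxy group through its oxygen. C9 carries a methyl group and the furan ring. C4-C9 and C8-S6 are the two new bonds, and they close a ring. C4-C7 drops to a single bond, C5-C8 drops to a single bond, and C9-S6 drops to a single bond, while C7-C5 rises to a double bond. The drawing leaves several things open. Does the change pass through one stage or through several? Where on the path does the saddle point lie? Which partner gives up electrons? Each of these needs a computed answer.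

The transition state is endo and has a single imaginary frequency of 400i cm-1. The optimised structure has C4-C9 at 2.21 Å and C8-S6 at 2.48 Å at the transition state. For comparison, the path ends with C4-C9 at 1.54 Å at the product end of the path and C8-S6 at 1.83 Å.

Lengths of two different kinds of bond are hard to compare directly, so how much of each bond exists at that point? By bond order is meant the Wiberg bond order in the IAO basis, by charge the IAO charge, at B3LYP-D3(BJ)/def2-SVP. The bond order of C4-C9 at the transition state, 0.38, and that of C8-S6, 0.38, are about the same. Has either new bond come further along its own change? At the transition state, C4-C9 and C8-S6 are about equally far along, and on average the two forming bonds stand at 37% of their change in bond order at the transition state. The calculation also assigns a synchronicity of 0.98 at the transition state. What of the carbon-sulfur bond and the carbon chain of partner A? The saddle point has C9-S6 with a bond order of 1.34 at the transition state. Along that chain stand C4-C7 with a bond order of 1.45, C5-C8 with a bond order of 1.41 and C7-C5 with a bond order of 1.40. So where does this point lie, and how many stages are there? This is an early transition state, and along the path the bonds change in one stage.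

Which way does charge move? Partner A has given up 0.15 e of charge at the transition state, and partner B has taken up 0.15 e of charge at the transition state.

How high is the climb, and how much of the answer rests on the method chosen? The setting, unless another is named: free energy (harmonic, 1 M), ωB97M-V/def2-TZVP//B3LYP-D3(BJ)/def2-SVP, the gas phase, with a barrier measured from the separated molecules. On the geometries optimised at B3LYP-D3(BJ)/def2-SVP, the saddle point's and those of the minima on both sides, the barrier in free energy (harmonic, 1 M) above the separated molecules in the gas phase comes to 21.1 kcal/mol at B3LYP-D3(BJ)/def2-SVP, 34.7 kcal/mol at B3LYP/6-31G(d), 25.7 kcal/mol at M06-2X/def2-TZVP, 27.3 kcal/mol at ωB97X-D/6-311+G(d,p) and 26.0 kcal/mol at ωB97M-V/def2-TZVP. The figure to carry forward is a 26.0 kcal/mol barrier at ωB97M-V/def2-TZVP//B3LYP-D3(BJ)/def2-SVP in the gas phase, in free energy (harmonic, 1 M), above the separated molecules.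

What does it cost to bend each partner into shape? The electronic distortion energy of partner B at B3LYP-D3(BJ)/def2-SVP in the gas phase, 10.0 kcal/mol, is smaller than that of partner A, 18.0 kcal/mol. Does that cost return once the partners interact? The 18.0 kcal/mol of electronic energy to distort partner A, the 10.0 kcal/mol of electronic energy to distort partner B and the electronic interaction energy of -20.1 kcal/mol between them add up to the barrier of 7.9 kcal/mol in electronic energy above the separated molecules at B3LYP-D3(BJ)/def2-SVP in the gas phase.

One question remains: where does the step end? The two sides stand apart by a reaction energy of -18.2 kcal/mol at ωB97M-V/def2-TZVP//B3LYP-D3(BJ)/def2-SVP in the gas phase, in free energy (harmonic, 1 M), between the separate, relaxed molecules of the two sides.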